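`C[Si](C)(C)[C@:10]12[CH:11]=[CH:6][C@H:2]([O:1][C:7]1=O)[CH:3]=[C:5]2C(F)F`

As drawn, the reacting carbon C10 bears a trimethylsilyl group and has as neighbours the carbonyl carbon C7 and C5, which bears a difluoromethyl group; the other reacting carbon, C2, bears one hydrogen and the ring oxygen O1. The step as drawn is `C[Si](C)(C)[C@:10]12[CH:11]=[CH:6][C@H:2]([O:1][C:7]1=O)[CH:3]=[C:5]2C(F)F>>C[Si](C)(C)[c:10]1[cH:11][cH:6][cH:2][cH:3][c:5]1C(F)F.O=[C:7]=[O:1]`. As drawn, from left to right, this step is a retro-Diels-Alder loss of carbon dioxide from the bicyclic adduct of a 2-pyrone and an alkyne.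

The reactant `C[Si](C)(C)[C@@:10]12[CH:11]=[CH:6][C@@H:2]([CH:3]=[C:5]1C(F)F)[O:1][C:7]2=O` is a bicycle with C10 and C2 as its bridgeheads, joined by three bridges of two atoms each: C11 and C6, C5 and C3, and the lactone unit of C7 and O1. C11-C6 and C5-C3 are the two carbon-carbon double bonds of the reactant. The four carbons of those two bridges and the two bridgeheads make a six-membered carbon ring. The product side holds two molecules. The first, `C[Si](C)(C)[c:10]1[cH:11][cH:6][cH:2][cH:3][c:5]1C(F)F`, is a benzene ring built from C10, C11, C6, C2, C3 and C5, with its two substituents on the neighbouring carbons C10 and C5. The second, `O=[C:7]=[O:1]`, is carbon dioxide, made up of C7, O1 and the former carbonyl oxygen. Two bonds break, C10-C7 and C2-O1, and the drawing shows no new bond between atoms that were apart in the reactant. O1-C7, a single bond in the lactone unit, rises to a double bond. C10-C11, C10-C5, C6-C2 and C2-C3, single bonds in the reactant, gain double-bond character in the benzene ring.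

A reaction energy is the difference between the separate, relaxed molecules of the two sides; one set of geometries, optimised at B3LYP-D3(BJ)/def2-SVP, serves both levels; all energies are electronic energies in the gas phase. The reaction energy of this step is -47.5 kcal/mol at B3LYP-D3(BJ)/def2-SVP, -53.9 kcal/mol at B3LYP-D3(BJ)/def2-TZVP: a shift of -6.4 kcal/mol. In this class, with 367 steps counted, the same change of level shifts the reaction energy by -5.2 kcal/mol in the median, by -6.1 kcal/mol to -4.8 kcal/mol in eight of ten; among those counted, this step lies under that span. On a further step of the class, the class's rule gives its reaction energy at B3LYP-D3(BJ)/def2-TZVP as the one at B3LYP-D3(BJ)/def2-SVP less 5.2 kcal/mol, give or take 0.9 kcal/mol (how far the span above reaches from its median); the margin is on the shift between the two levels alone, not on how accurate either level is. Applied to this step, the rule turns -47.5 kcal/mol into -52.7 kcal/mol (less 5.2 kcal/mol); at B3LYP-D3(BJ)/def2-TZVP the calculation gives -53.9 kcal/mol; 1.2 kcal/mol apart, outside the margin. B3LYP-D3(BJ)/def2-TZVP puts this step's reaction energy too low: on the same geometries ωB97M-V/def2-TZVP gives -44.1 kcal/mol.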